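`O=c1o[cH:4][cH:8][cH:1][cH:7]1.[CH:5]#[CH:9]>>O=C1O[C@H:4]2[CH:8]=[CH:1][C@@H:7]1[CH:5]=[CH:9]2`

`O=c1o[cH:4][cH:8][cH:1][cH:7]1.O=[N+]([O-])c1ccc([C:9]#[CH:5])cc1>>O=C1O[C@@H:4]2[CH:8]=[CH:1][C@H:7]1[CH:5]=[C:9]2c1ccc([N+](=O)[O-])cc1`

Read from left to right, both reactions drawn here are of one class: each is a Diels-Alder reaction of a 2-pyrone with an alkyne.

The pyrone is the same in the hydrogen member and the 4-nitrophenyl member: a six-membered ring of five carbons and one oxygen, with a carbonyl carbon next to the ring oxygen. The ring oxygen is bonded to C4 and the carbonyl carbon to C7, while C8 and C1 complete the ring between C4 and C7. The bond changes are also the same in both members. Two bonds form, C7-C5 and C4-C9, and no bond breaks as drawn. C1-C8 rises to a double bond, C7-C1 and C8-C4 each drop to a single bond, and the triple bond C5-C9 drops to a double bond.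

The one group that is changed stands on C9, an atom that gains a bond. In the hydrogen member, C9 carries a hydrogen atom and the alkyne is ethyne. In the 4-nitrophenyl member, C9 is bonded directly to a benzene ring, and the nitro group stands on the ring carbon opposite that point of attachment. C5 carries a hydrogen atom in both members.

Each product is a bicyclic lactone with C4 and C7 as bridgeheads. Three bridges join them: the ester unit of ring oxygen and carbonyl carbon, the double bond C1-C8, and the double bond C5-C9. In the product of the 4-nitrophenyl member, the group remains on C9.

A gap is called only where it is larger than 1.0 kcal/mol; the numbers compared are electronic energies in the gas phase; no structure is optimised anew for either level: the geometries are those of B3LYP-D3(BJ)/def2-SVP; both members' barriers are counted from the separated molecules.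

At B3LYP/def2-SVP the calculation gives 26.2 kcal/mol for the hydrogen member and 27.7 kcal/mol for the 4-nitrophenyl member; between the two lies a gap of 1.5 kcal/mol, the hydrogen member being the lower.

At B3LYP-D3(BJ)/def2-SVP, the hydrogen member has a barrier of 19.6 kcal/mol and the 4-nitrophenyl member one of 18.7 kcal/mol: the two lie 0.9 kcal/mol apart, too close to call.

The hydrogen member's barrier moves by -6.6 kcal/mol from B3LYP/def2-SVP to B3LYP-D3(BJ)/def2-SVP, the 4-nitrophenyl member's by -9.0 kcal/mol; the 4-nitrophenyl member's barrier less the hydrogen member's makes a gap of +1.5 kcal/mol before the change and of -0.9 kcal/mol after, a move of 2.4 kcal/mol.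

With 533 pairs of 315 reactions of this class counted, the same change of level moves a barrier by 9.3 kcal/mol in the median and a pair's gap by 0.9 kcal/mol, sizes without sign; eight of ten gaps move by 2.0 kcal/mol or less; 329 of the pairs have a gap that is called at B3LYP/def2-SVP: at B3LYP-D3(BJ)/def2-SVP the order is kept in 238 of these, turned round in 6 and too close to call in 85; this pair is one of those counted.

As for a further pair of this class, take the gap at B3LYP/def2-SVP as the estimate of the gap at B3LYP-D3(BJ)/def2-SVP, usually to within 2.0 kcal/mol; against a gap's 0.9 kcal/mol, a barrier's own median move is 9.3 kcal/mol: twice as much or more; the 2.0 kcal/mol comes from the spread of the gaps' moves and holds nothing of the error of either level.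

This pair's gap moves by 2.4 kcal/mol, beyond the 2.0 kcal/mol that eight of ten keep; the pair's order, called at B3LYP/def2-SVP, comes too close to call at B3LYP-D3(BJ)/def2-SVP.

How often such an estimate holds was counted on some computed cases of the class; for further cases it may hold less often.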